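Two bonds have to be made in `c1csc([C:3]#[N+:1][O-:4])c1.C[C:8](C)=[CH:6]C(F)(F)F>>C[C:8]1(C)[O:4][N:1]=[C:3](c2cccs2)[C@H:6]1C(F)(F)F`: C3-C6 and O4-C8. In the same step C6-C8 drops to a single bond, and C3-N1, drawn triple on the left, is drawn double on the right.

The step drawn here, read from left to right, is a 1,3-dipolar cycloaddition of a nitrile oxide to an alkene.

C3 carries the thiophene ring, C8 carries two methyl groups, and C6 carries the trifluoromethyl group and one hydrogen. C3, N1, O4, C8 and C6 close a ring of five atoms in the product. One saddle point lies between the two ends of the step. How high is it? And what does "high" mean, when one and the same structure can be given several energies?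

A starting convention is needed: energies are given in electronic energy at ωB97M-V/def2-TZVP//B3LYP-D3(BJ)/def2-SVP in the gas phase and a barrier is counted from the separated molecules, unless something else is named. On that footing the calculation gives a barrier of 11.2 kcal/mol at ωB97M-V/def2-TZVP//B3LYP-D3(BJ)/def2-SVP in the gas phase, in electronic energy, above the separated molecules.

The bare electronic energy is only the first rung. Zero-point energy is the vibrational energy that a molecule keeps even in its lowest vibrational state. With that term included, the saddle point carries a barrier of 11.9 kcal/mol at ωB97M-V/def2-TZVP//B3LYP-D3(BJ)/def2-SVP in the gas phase, in electronic energy with zero-point energy, above the separated molecules. Enthalpy is the next kind of energy, and it brings a barrier of 11.5 kcal/mol at ωB97M-V/def2-TZVP//B3LYP-D3(BJ)/def2-SVP in the gas phase, in enthalpy, above the separated molecules. Free energy in its harmonic form comes next, with a barrier of 25.4 kcal/mol at ωB97M-V/def2-TZVP//B3LYP-D3(BJ)/def2-SVP in the gas phase, in free energy (harmonic, 1 atm), above the separated molecules. A separate treatment of the low modes leads to a barrier of 26.3 kcal/mol at ωB97M-V/def2-TZVP//B3LYP-D3(BJ)/def2-SVP in the gas phase, in free energy (low modes after Grimme, 1 atm), above the separated molecules. The standard state is the remaining choice on this ladder. For the harmonic treatment, the change of standard state brings a barrier of 23.5 kcal/mol at ωB97M-V/def2-TZVP//B3LYP-D3(BJ)/def2-SVP in the gas phase, in free energy (harmonic, 1 M), above the separated molecules. For the treatment of the low modes, it brings a barrier of 24.4 kcal/mol at ωB97M-V/def2-TZVP//B3LYP-D3(BJ)/def2-SVP in the gas phase, in free energy (low modes after Grimme, 1 M), above the separated molecules.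

Now the structures stay fixed and the electronic method changes. Level after level on the same structures (the saddle point and the minima on both sides, from B3LYP-D3(BJ)/def2-SVP), the barrier in electronic energy above the separated molecules in the gas phase reads 6.4 kcal/mol at B3LYP-D3(BJ)/def2-SVP, 9.6 kcal/mol at M06-2X/6-31G(d), 15.3 kcal/mol at M06-2X/def2-TZVP, 15.0 kcal/mol at ωB97X-D/def2-TZVP and 11.2 kcal/mol at ωB97M-V/def2-TZVP. Each of these values can be set against the method that produced the geometry. With B3LYP-D3(BJ)/def2-SVP as the reference, M06-2X/6-31G(d)//B3LYP-D3(BJ)/def2-SVP gives a barrier, counted from the separated molecules, that is 3.2 kcal/mol higher, in electronic energy in the gas phase. With the basis set changed as well, with B3LYP-D3(BJ)/def2-SVP as the reference, M06-2X/def2-TZVP//B3LYP-D3(BJ)/def2-SVP gives a barrier, counted from the separated molecules, that is 8.9 kcal/mol higher, in electronic energy in the gas phase. The remaining comparison concerns another functional: with B3LYP-D3(BJ)/def2-SVP as the reference, ωB97X-D/def2-TZVP//B3LYP-D3(BJ)/def2-SVP gives a barrier, counted from the separated molecules, that is 8.6 kcal/mol higher, in electronic energy in the gas phase.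

Continuum media come at the end of the survey. For one solvent, the barrier, counted from the separated molecules, rises by 2.1 kcal/mol on the way from the gas phase into a conductor-like polarizable continuum model of acetonitrile, at B3LYP-D3(BJ)/def2-SVP, in electronic energy. Under the second model of that solvent, the barrier, counted from the separated molecules, rises by 2.2 kcal/mol on the way from the gas phase into the SMD (solvation model based on density) continuum model of acetonitrile, at B3LYP-D3(BJ)/def2-SVP, in electronic energy. The other solvent passes through the same pair of models. In its first model, the barrier, counted from the separated molecules, rises by 1.1 kcal/mol on the way from the gas phase into a conductor-like polarizable continuum model of toluene, at B3LYP-D3(BJ)/def2-SVP, in electronic energy. In its second, the barrier, counted from the separated molecules, rises by 2.2 kcal/mol on the way from the gas phase into the SMD (solvation model based on density) continuum model of toluene, at B3LYP-D3(BJ)/def2-SVP, in electronic energy.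

Where does the step lead? The path ends in the ring `CC1(C)ON=C(c2cccs2)[C@H]1C(F)(F)F`. The geometry's own method gives a -33.5 kcal/mol reaction energy at B3LYP-D3(BJ)/def2-SVP in the gas phase, in electronic energy, between the minima at the two ends of the path. The calculation also finds a -42.4 kcal/mol reaction energy at ωB97M-V/def2-TZVP//B3LYP-D3(BJ)/def2-SVP in the gas phase, in electronic energy, between the minima at the two ends of the path.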